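On the left of `[CH3:1][OH:9].C1CC[C:3](=[O:2])C1>>[CH2:1]=[O:9].C1CC[CH:3]([OH:2])C1` stand two molecules. In methanol, `[CH3:1][OH:9]`, the carbon C1 carries three hydrogens, one of them H1, and the hydroxyl oxygen O9, which in turn carries H9. Cyclopentanone, `[O:2]=[C:3]1CCCC1`, is a saturated five-membered carbon ring with one ketone group. Its carbonyl carbon C3 is double-bonded to O2 and flanked by two ring methylene groups, and the two arms of the ring are identical as drawn. As drawn, from left to right, this step is an uncatalysed transfer of two hydrogens from an alcohol to a carbonyl group. The two hydrogens that leave methanol sit on different atoms, one on carbon and one on oxygen, and they arrive at the two different atoms of the carbonyl group. H1 passes from carbon to carbon: H1-C1 breaks and H1-C3 forms. H9 passes from oxygen to oxygen: O9-H9 breaks and H9-O2 forms. Between the heavy atoms, C1-O9 rises to a double bond and C3-O2 drops to a single bond. The other two hydrogens on C1 keep their bonds, the four methylene carbons of the ring keep theirs, and no carbon-carbon bond is made or lost. New in the products are the double bond of formaldehyde, `[CH2:1]=[O:9]`, in which C1 bears two hydrogens, and the secondary alcohol group of cyclopentanol, `[OH:2][CH:3]1CCCC1`, in which C3 bears the former H1 and O2 bears the former H9. Counted from the separated molecules: electronic energies, gas phase, geometries from B3LYP-D3(BJ)/def2-SVP throughout. This step's barrier is 25.9 kcal/mol at B3LYP-D3(BJ)/def2-SVP and 34.7 kcal/mol at ωB97M-V/def2-TZVP: it moves by +8.8 kcal/mol. That move has a median of +9.0 kcal/mol in its class (38 steps computed alike) and runs from +8.6 kcal/mol to +10.0 kcal/mol in eight of ten: this step lies inside that span. For a next step of this class computed alike: add the class's median to the barrier at B3LYP-D3(BJ)/def2-SVP and allow for 1.0 kcal/mol: so near the sum came to the barrier at ωB97M-V/def2-TZVP in eight of ten or more of these steps. For this step the sum is 34.9 kcal/mol and the barrier at ωB97M-V/def2-TZVP 34.7 kcal/mol: 0.2 kcal/mol apart, within the allowance.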